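`CC[C@]1(C(=O)OC)C[C@@H:9]2[N:1]=[N:8][C@H:5]1[CH:6]=[N:7]2>>CC[C@]1(C(=O)OC)C[CH:9]=[N:7][CH:6]=[CH:5]1.[N:8]#[N:1]`

`COC(=O)[C@@]1(NC(C)=O)C[C@@H:9]2[N:1]=[N:8][C@H:5]1[CH:6]=[N:7]2>>COC(=O)[C@@]1(NC(C)=O)C[CH:9]=[N:7][CH:6]=[CH:5]1.[N:8]#[N:1]`

One class holds both reactions shown: taken from left to right as drawn, either one is a retro-Diels-Alder loss of dinitrogen from the bridged adduct of an azine and an alkene or allene.

The single change between the two structures: the ring carbon that bears the ester group carries an ethyl group in the ethyl member, and an acetamido group, bound through its nitrogen, in the acetamido member. Left-hand side, both members: one bridged bicycle with bridgeheads C5 and C9. Three two-atom bridges join them: N8-N1, drawn as a nitrogen-nitrogen double bond; N7-C6, drawn as a carbon-nitrogen double bond; and a bridge made of a methylene and the substituted carbon. Right-hand side, both members: two molecules, dinitrogen and a monocycle. That ring is six-membered, with one nitrogen in it.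

Now the bonds, the same for both members. C5-N8 breaks and N1-C9 breaks. N8-N1 rises to a triple bond. C5-C6 rises to a double bond, and so does C9-N7. N7-C6 drops to a single bond.

Where the changed group sits: the substituted carbon is bonded directly to C5, on the left-hand side and on the right-hand side alike. That puts the group next to an atom whose bonds change, and none of its own bonds change. Toward C9, the methylene stands between the substituted carbon and that bridgehead, which makes the group further off from C9.

A difference of 1.0 kcal/mol or less is too close to call; above that, the lower reaction energy is the more negative or less positive one; neither the kind of energy nor the level changes: each number is an electronic reaction energy at B3LYP-D3(BJ)/def2-SVP; in the solvent model no structure is relaxed again: reactants and products stand as optimised in the gas phase; a reaction energy is, for both members, the difference between the separate, relaxed molecules of the two sides, left-hand side subtracted from right-hand side.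

In the gas phase, -30.4 kcal/mol is computed as the reaction energy of the ethyl member, -31.5 kcal/mol as that of the acetamido member: the acetamido member is lower in reaction energy by 1.1 kcal/mol.

The reaction energies in a conductor-like polarizable continuum model of acetonitrile are -28.3 kcal/mol (the ethyl member) and -28.8 kcal/mol (the acetamido member): too close to call, the difference being 0.5 kcal/mol.

Run the acetamido member's reaction forwards and the ethyl member's backwards, on paper: the energy of that exchange is the acetamido member's reaction energy less the ethyl member's.

Between the gas phase and the conductor-like model of acetonitrile the shifts in reaction energy are +2.1 kcal/mol for the ethyl member, +2.7 kcal/mol for the acetamido member; the difference was -1.1 kcal/mol and becomes -0.5 kcal/mol: a change of 0.6 kcal/mol.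

Within the class (416 counted pairs from 385 reactions), the median shift of a reaction energy is 2.4 kcal/mol in size, the median change of a difference 0.3 kcal/mol; eight in ten differences change by 0.7 kcal/mol or less; a lower member is named in the gas phase in 191 pairs; in the conductor-like model of acetonitrile that member stays lower in 157, gives way in none, and the call is too close in 34; this pair is one of the pairs counted for the class.

Looking ahead to the next pair of this class, the difference in the conductor-like model of acetonitrile can be put equal to the one in the gas phase, a rule that is off by 0.7 kcal/mol or less eight times out of ten; in 157 of the 191 ranked pairs the lower member stays the same; single reaction energies are shifted at least twice as much, 2.4 kcal/mol against 0.3 kcal/mol in the median; agreement between the two settings is counted; the accuracy of the continuum model is a separate matter.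

Held against that rule, this pair's difference changes by 0.6 kcal/mol, within the rule's 0.7 kcal/mol; the ranking that can be given in the gas phase, with the acetamido member lower, is too close to call in the conductor-like model of acetonitrile.

How often such an estimate holds was counted on some computed cases of the class; for further cases it may hold less often.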